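I start from the drawing. `N#CC/[CH:7]=[CH:8]/[CH:5]=[CH:9]/CCC[CH:3]=[CH2:4]>>N#CC[C@@H:7]1[CH2:4][C@@H:3]2CCC[C@@H:9]2[CH:5]=[CH:8]1`

What sits where? C7 carries a methylene group, and that methylene holds the cyano group. C7 is double bonded to C8, C8 is singly bonded to C5, and C5 is double bonded to C9. C9 carries a chain of three methylene groups. That chain ends at C3, and C3 is double bonded to C4, a methylene end.

The step drawn here, read from left to right, is an intramolecular Diels-Alder reaction.

I fix the bonds now. C9-C3 forms and C7-C4 forms. C5-C8 rises to a double bond. C9-C5, C8-C7 and C3-C4 each drop to a single bond. The product holds a six-membered ring fused to a five-membered ring. The ring fusion at the saddle point is cis.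

How hard should this be? The forecaster reasoned that the vinyl end had no activating group. It thought the cyano group too remote to give the diene much acceleration. It judged that the tether would help by holding the partners near each other. It also thought that the bent arrangement would bring in a torsional cost. The forecaster concluded that the barrier should be the typical one for an unactivated intramolecular case.

What about the energy of the whole step? The forecaster reasoned that forming two carbon-carbon single bonds would release a large amount of energy. It expected the cost of the bicyclic frame to offset this only in part.

Now I need a convention. Here the level is ωB97M-V/def2-TZVP//B3LYP-D3(BJ)/def2-SVP in the gas phase, energies are told in electronic energy and a barrier is measured from the reactant at its lowest located minimum, save where something else is named.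

I take the bare electronic energy. The calculation gives a barrier of 27.6 kcal/mol at ωB97M-V/def2-TZVP//B3LYP-D3(BJ)/def2-SVP in the gas phase, in electronic energy, above the reactant at its lowest located minimum.

The blind forecast of 25.0 kcal/mol for the barrier in electronic energy above the reactant at its lowest located minimum at ωB97M-V/def2-TZVP//B3LYP-D3(BJ)/def2-SVP in the gas phase proved 2.6 kcal/mol too low.

Zero-point energy is the vibrational energy that a molecule keeps even in its lowest state. With it, the step shows a barrier of 28.3 kcal/mol at ωB97M-V/def2-TZVP//B3LYP-D3(BJ)/def2-SVP in the gas phase, in electronic energy with zero-point energy, above the reactant at its lowest located minimum.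

I move on to enthalpy. Here I find a barrier of 26.9 kcal/mol at ωB97M-V/def2-TZVP//B3LYP-D3(BJ)/def2-SVP in the gas phase, in enthalpy, above the reactant at its lowest located minimum.

Then free energy. The step has a barrier of 31.6 kcal/mol at ωB97M-V/def2-TZVP//B3LYP-D3(BJ)/def2-SVP in the gas phase, in free energy (harmonic, 1 atm), above the reactant at its lowest located minimum.

I turn to the low modes. Their treatment brings a barrier of 30.4 kcal/mol at ωB97M-V/def2-TZVP//B3LYP-D3(BJ)/def2-SVP in the gas phase, in free energy (low modes after Grimme, 1 atm), above the reactant at its lowest located minimum.

The standard state is the last switch. For the harmonic treatment I get a barrier of 31.6 kcal/mol at ωB97M-V/def2-TZVP//B3LYP-D3(BJ)/def2-SVP in the gas phase, in free energy (harmonic, 1 M), above the reactant at its lowest located minimum. For the low-mode treatment I get a barrier of 30.4 kcal/mol at ωB97M-V/def2-TZVP//B3LYP-D3(BJ)/def2-SVP in the gas phase, in free energy (low modes after Grimme, 1 M), above the reactant at its lowest located minimum.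

Where does the count start? The minimum at the reactant end of the path is a starting point of its own. From there I read a barrier of 23.7 kcal/mol at ωB97M-V/def2-TZVP//B3LYP-D3(BJ)/def2-SVP in the gas phase, in electronic energy, above the minimum at the reactant end of the path.

Now I follow the step to its end.

The path has a reaction energy of -41.6 kcal/mol at ωB97M-V/def2-TZVP//B3LYP-D3(BJ)/def2-SVP in the gas phase, in electronic energy, between the minima at the two ends of the path.

The geometry method gives a reaction energy of -37.6 kcal/mol at B3LYP-D3(BJ)/def2-SVP in the gas phase, in electronic energy, between the minima at the two ends of the path.

I also read a reaction energy of -37.8 kcal/mol at ωB97M-V/def2-TZVP//B3LYP-D3(BJ)/def2-SVP in the gas phase, in electronic energy, between the reactant and the product, each at its lowest located minimum.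

The blind forecast of -40.0 kcal/mol for the reaction energy in electronic energy between the reactant and the product, each at its lowest located minimum at ωB97M-V/def2-TZVP//B3LYP-D3(BJ)/def2-SVP in the gas phase proved 2.2 kcal/mol too low.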